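`C[C:6]1=[CH:3][CH2:1][S:7](=O)(=O)[CH2:9][CH:4]=[C:2]1C(F)F>>C/[C:6]([CH:3]=[CH2:1])=[C:2](\C(F)F)[CH:4]=[CH2:9].O=[S:7]=O`

`C[C:6]1=[CH:3][CH2:1][S:7](=O)(=O)[CH2:9][CH:4]=[C:2]1C=O>>C/[C:6]([CH:3]=[CH2:1])=[C:2](\C=O)[CH:4]=[CH2:9].O=[S:7]=O`

Each of the two reactions drawn here, read from left to right, is a cheletropic loss of sulfur dioxide from a 2,7-dihydrothiepine 1,1-dioxide to a hexa-1,3,5-triene whose middle double bond is cis along the chain.

The single change between the two structures is the group on C2: the difluoromethyl member carries a difluoromethyl group there, the formyl member a formyl group. The reactant of each member is a seven-membered ring of six carbon atoms and one sulfur atom, and the sulfur bears two oxygen atoms. Around the ring, S7 is joined to the methylene carbons C1 and C9, C1 to C3, C3 to C6, C6 to C2, C2 to C4 and C4 to C9. The ring double bonds lie between C3 and C6 and between C2 and C4, and C6 bears a methyl group. In both members, C1-S7 and C9-S7 break, and no new bond forms between atoms that were unconnected. C1-C3, C6-C2 and C4-C9 each rise to a double bond, while C3-C6 and C2-C4 each drop to a single bond. The varied group therefore sits on an atom with no bond to S7, two bonds from C9 and three bonds from C1, and C2 is an end of both C6-C2 and C2-C4. The products are sulfur dioxide, made up of S7 and its two oxygen atoms, and an open-chain triene with methylene ends at C1 and C9. Its middle double bond is C6-C2, which carries the methyl group on C6 and the varied group on C2.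

The zero of both barriers is the reactant at its lowest located minimum; a gap is called only where it is larger than 1.0 kcal/mol; the geometries come from B3LYP-D3(BJ)/def2-SVP for both kinds of energy, the harmonic frequencies from the same level; all barriers here come from one level, B3LYP-D3(BJ)/def2-SVP, in the gas phase; 298.15 K and 1 atm, ideal gas, are the conditions of the free energies.

For the difluoromethyl member the barrier in electronic energy is 23.5 kcal/mol, for the formyl member it is 22.3 kcal/mol: the two lie 1.2 kcal/mol apart, and the formyl member has the lower barrier.

In free energy the calculation gives 18.8 kcal/mol for the difluoromethyl member and 17.8 kcal/mol for the formyl member: the two lie 1.0 kcal/mol apart, too close to call.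

Going from electronic energy to free energy, the barrier of the difluoromethyl member moves by -4.7 kcal/mol, that of the formyl member by -4.5 kcal/mol; taken as the formyl member's barrier less the difluoromethyl member's, the gap is -1.2 kcal/mol in electronic energy and -1.0 kcal/mol in free energy, a move of 0.2 kcal/mol.

Among 128 counted pairs that 92 reactions of the class form, a single barrier moves by a median of 4.3 kcal/mol, the gap of a pair by a median of 0.4 kcal/mol, signs left aside; eight of ten gaps stay within 0.8 kcal/mol; 67 of the pairs have a gap that is called in electronic energy: in free energy the order is kept in 53 of these, turned round in none and too close to call in 14; this pair is one of those counted.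

Where a further pair of the class comes in, the gap in free energy is estimated as the gap in electronic energy, plus or minus 0.8 kcal/mol in eight cases of ten; against a gap's 0.4 kcal/mol, a barrier's own median move is 4.3 kcal/mol: twice as much or more; these numbers leave aside how near the harmonic treatment comes to the truth.

The gap of this pair moves by 0.2 kcal/mol, which lies within the 0.8 kcal/mol that covers eight cases of ten; and the order that is called in electronic energy cannot be called in free energy.

How often such an estimate holds was counted on some computed cases of the class; for further cases it may hold less often.

Outside that comparison, on the same geometries, the more reliable ωB97M-V/def2-TZVP gives electronic barriers of 40.3 kcal/mol for the difluoromethyl member and 39.5 kcal/mol for the formyl member.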